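Student: Given `CCOC(=O)[C:6]#[N+:5][S-:7].CS[CH:8]=[CH2:2]>>CCOC(=O)[C:6]1=[N:5][S:7][CH2:2][C@@H:8]1SC`, how high is the barrier, and what does the transition state look like?

Tutor: On seeing these structures the forecaster thought of S7 as the negative end of a linear dipole and of C6 as a carbon made electron-poor by the ester group. As drawn, from left to right, this step is a 1,3-dipolar cycloaddition of a nitrile sulfide to an alkene. Partner A is `CCOC(=O)[C:6]#[N+:5][S-:7]`, which bears N5, C6 and S7, and partner B is `[CH2:2]=[CH:8]SC`, which bears C2 and C8.

Let us read the drawing slowly before we go on. Two bonds form, C6-C8 and S7-C2. C6 carries the ester group, C8 carries the methylthio group, and C2 is the terminal methylene. The drawn product holds a five-membered ring.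

Now back to the forecaster, who had only this to go on. The forecaster reasoned that the methylthio group would push electron density toward C2 and make partner B electron-rich. It reasoned that partner A would be electron-poor, so the occupied pi orbital of partner B should pair with the vacant orbital of partner A. The ester group should lower that vacant orbital, while the methylthio group should raise the occupied one. The forecaster concluded that this electronic match would be good. The forecaster judged the barrier from that match and from the high energy of an unstable dipole. It expected C6-C8 to be the tighter contact at the transition state. It reasoned that S7-C2 would stay long there because sulfur is large. It expected both forming bonds to be still long at the top, and it pictured a transition state early on the path.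

With that reasoning on the table, we can turn to the calculation, and we take the energy to begin with. Throughout, the level is ωB97M-V/def2-TZVP//B3LYP-D3(BJ)/def2-SVP in the gas phase and the energies are given in electronic energy, unless something else is named; a barrier is counted from the complex of the two partners.

How high is the climb? Keeping the structures of the saddle point and of the minima on both sides as B3LYP-D3(BJ)/def2-SVP gave them, the barrier in electronic energy above the complex of the two partners in the gas phase is 11.6 kcal/mol at B3LYP-D3(BJ)/def2-SVP, 12.5 kcal/mol at B3LYP/6-31G(d), 12.1 kcal/mol at B3LYP-D3(BJ)/def2-TZVP, 10.5 kcal/mol at PBE0-D3(BJ)/def2-TZVP and 13.5 kcal/mol at ωB97M-V/def2-TZVP. The blind forecast of 12.0 kcal/mol for the barrier in electronic energy above the complex of the two partners at ωB97M-V/def2-TZVP//B3LYP-D3(BJ)/def2-SVP in the gas phase lies 1.5 kcal/mol under the calculated value and counts as a hit.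

For the step from one end to the other, there is a -50.7 kcal/mol reaction energy in electronic energy between the minima at the two ends of the path at ωB97M-V/def2-TZVP//B3LYP-D3(BJ)/def2-SVP in the gas phase.

What does it cost each molecule to take up its shape at the saddle point? The electronic distortion energy of partner B at B3LYP-D3(BJ)/def2-SVP in the gas phase, 4.3 kcal/mol, is smaller than that of partner A, 16.3 kcal/mol. Set against those costs is an electronic interaction energy of -18.8 kcal/mol between the two distorted partners at the transition state at B3LYP-D3(BJ)/def2-SVP in the gas phase.

And the frontier orbitals? The gap from the HOMO of partner A to the LUMO of partner B at B3LYP-D3(BJ)/def2-SVP, 6.5 eV, is larger than the gap from the HOMO of partner B to the LUMO of partner A at B3LYP-D3(BJ)/def2-SVP, 3.5 eV. The orbitals behind the second of these gaps are the HOMO of partner B at -5.8 eV at B3LYP-D3(BJ)/def2-SVP and the LUMO of partner A at -2.4 eV at B3LYP-D3(BJ)/def2-SVP.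

Now the geometry of the saddle point, one forming bond at a time. The optimised structure has a C6-C8 distance of 2.19 Å at the transition state. The forecast of 2.30 Å for C6-C8 is 0.11 Å longer than the calculated value and counts as a hit.

On the sulfur side, the same structure has an S7-C2 distance of 2.81 Å. The forecast of 2.60 Å for S7-C2 is 0.21 Å shorter than the calculated value.

For comparison, the finished ring has a C6-C8 distance of 1.52 Å at the product end of the path and an S7-C2 distance of 1.85 Å.

That leaves the look of the transition state, and here we need one more definition. By bond order is meant the Wiberg bond order in the IAO basis, by charge the IAO charge, at B3LYP-D3(BJ)/def2-SVP. The bond order of C6-C8 at the transition state, 0.29, and that of S7-C2, 0.24, are about the same. The two bonds of the old framework show C6-N5 with a bond order of 2.11 at the transition state and C8-C2 with a bond order of 1.65. Along the path the bonds change in one stage. Measured against the whole path, C6-C8 has made 29% of its change in bond order at the transition state, and S7-C2 has made 25% of its change in bond order. On average the two forming bonds stand at 27% of their change in bond order. As for where on the path the saddle point sits, the blind forecast that the transition state would be early holds: the transition state is early.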